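The bonds that have to be made and broken, named by their atom labels, are all in this reaction: `[H]/[N:1]=[C:6](\C)N.C[NH:2][CH2:9]C>>C/[N:2]=[CH:9]/C.C[CH:6](N)[NH2:1]`. A class here gathers steps in which the same bonds change; in this step a carbon-hydrogen bond forms, a hydrogen-nitrogen bond forms, a carbon-hydrogen bond breaks, a hydrogen-nitrogen bond breaks, a carbon-nitrogen single bond becomes a double bond and a carbon-nitrogen double bond becomes a single bond; its fellow members are steps that start from two molecules, from a public data set, recomputed here. For the class it counts which bonds change and which of them share an atom, nothing else in the molecules; no member has more than 9 non-hydrogen atoms.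

C6-H9 and N1-H2 have to be made, H9-C9 and H2-N2 have to be broken. One molecule is acetamidine: C6 carries a methyl group and an amino group and is double-bonded to N1, and N1 carries one hydrogen. The other is ethylmethylamine: N2 carries a methyl group, the hydrogen H2 and the methylene carbon C9 of the ethyl group, and C9 carries a methyl group, H9 and one further hydrogen. H9 goes from C9 to C6, and H2 goes from N2 to N1. At the saddle point the reacting atoms form a ring of six atoms: C6, N1, H2, N2, C9 and H9. C9-N2 rises to a double bond and C6-N1 drops to a single bond. The amine leaves as an imine, with C9 bearing a methyl group and one hydrogen and N2 bearing a methyl group. The amidine leaves as a diamine: C6 now bears the former H9, a methyl group and two amino groups, one of them N1 with its new hydrogen (the former H2).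

Gas phase, electronic energies, barriers from the separated molecules; the geometries come from B3LYP-D3(BJ)/def2-SVP. This step's barrier reads 36.0 kcal/mol at B3LYP-D3(BJ)/def2-SVP and 46.7 kcal/mol at ωB97M-V/def2-TZVP, a move by +10.7 kcal/mol. Of its class 33 steps are computed alike: for them that move has a median of +10.6 kcal/mol, and eight of ten lie between +10.0 kcal/mol and +12.0 kcal/mol: this step lies inside that span. For a next step of this class computed alike, add the class's median to its barrier at B3LYP-D3(BJ)/def2-SVP and allow 1.4 kcal/mol either way for the barrier at ωB97M-V/def2-TZVP: eight of ten or more of the counted steps lay inside. This step's own barriers, 36.0 kcal/mol at B3LYP-D3(BJ)/def2-SVP and 46.7 kcal/mol at ωB97M-V/def2-TZVP, differ by 10.7 kcal/mol; the class's median added gives a sum of 46.6 kcal/mol, 0.1 kcal/mol away: within the allowance. The 33 steps counted include this step.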